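One bond has to break in `C[C@@H:7]1[C:1](=O)[CH:8]=[C:6]1C1CCCC1>>C/[CH:7]=[C:6](\C1CCCC1)[CH:8]=[C:1]=O`, and that bond is C1-C7. The drawing shows a four-membered ring made of C1, C7, C6 and C8. C1 carries the carbonyl oxygen, C7 the methyl group and C6 the cyclopentyl group. In the drawing, C1-C8 rises to a double bond, C6-C7 rises to a double bond, and C8-C6 drops to a single bond. On the right-hand side, C1 stands at the end of the chain, double-bonded to its oxygen on one side and to C8 on the other.

As drawn, from left to right, this step is an electrocyclic ring opening of a cyclobutenone to a vinylketene.

How high is the pass between these two structures? Does its height stay put when the kind of energy changes? From which point is it counted? And does the product lie above or below the starting ring?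

One convention comes first: what follows is electronic energy at ωB97M-V/def2-TZVP on geometries from B3LYP-D3(BJ)/def2-SVP in the gas phase wherever nothing else is named, with each barrier counted from the reactant at its lowest located minimum. The ring faces a barrier above the reactant at its lowest located minimum, in electronic energy at ωB97M-V/def2-TZVP//B3LYP-D3(BJ)/def2-SVP in the gas phase that comes to 28.6 kcal/mol.

Bare electronic energy is only the first kind on the ladder, and the others come one at a time. Zero-point energy is the vibrational energy that a molecule keeps even at absolute zero. With that term included, the saddle point carries a barrier above the reactant at its lowest located minimum, in electronic energy with zero-point energy at ωB97M-V/def2-TZVP//B3LYP-D3(BJ)/def2-SVP in the gas phase that comes to 26.7 kcal/mol. The next rung brings a barrier above the reactant at its lowest located minimum, in enthalpy at ωB97M-V/def2-TZVP//B3LYP-D3(BJ)/def2-SVP in the gas phase that comes to 26.8 kcal/mol. One rung on, the ring faces a barrier above the reactant at its lowest located minimum, in free energy (harmonic, 1 atm) at ωB97M-V/def2-TZVP//B3LYP-D3(BJ)/def2-SVP in the gas phase that comes to 26.2 kcal/mol. The treatment of the low modes comes next, and with it the saddle point carries a barrier above the reactant at its lowest located minimum, in free energy (low modes after Grimme, 1 atm) at ωB97M-V/def2-TZVP//B3LYP-D3(BJ)/def2-SVP in the gas phase that comes to 26.4 kcal/mol.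

Now the standard state moves, and the harmonic treatment shows a barrier above the reactant at its lowest located minimum, in free energy (harmonic, 1 M) at ωB97M-V/def2-TZVP//B3LYP-D3(BJ)/def2-SVP in the gas phase that comes to 26.2 kcal/mol. The low-mode treatment shows a barrier above the reactant at its lowest located minimum, in free energy (low modes after Grimme, 1 M) at ωB97M-V/def2-TZVP//B3LYP-D3(BJ)/def2-SVP in the gas phase that comes to 26.4 kcal/mol.

Back in bare electronic energy, the starting point of the count can move as well. The path has an end of its own on the reactant side, and from that point the calculation has a barrier above the minimum at the reactant end of the path, in electronic energy at ωB97M-V/def2-TZVP//B3LYP-D3(BJ)/def2-SVP in the gas phase that comes to 28.5 kcal/mol.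

That leaves where the step leads, which is the open chain `C/C=C(/C=C=O)C1CCCC1`. The step shows a reaction energy of 0.8 kcal/mol between the minima at the two ends of the path, in electronic energy at B3LYP-D3(BJ)/def2-SVP in the gas phase. The step shows a reaction energy of 2.9 kcal/mol between the minima at the two ends of the path, in electronic energy at ωB97M-V/def2-TZVP//B3LYP-D3(BJ)/def2-SVP in the gas phase.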